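How high is the barrier of this ring closure, and how much does the number differ when I pick another level of theory?

Let us start with the drawing: `FC(F)(F)[C:3]([CH:6]=[CH2:4])=[CH2:8].C/[N:9]=[CH:1]/C1CC1>>C[N:9]1[CH2:8][C:3](C(F)(F)F)=[CH:6][CH2:4][C@@H:1]1C1CC1`. In the diene `[CH2:4]=[CH:6][C:3](=[CH2:8])C(F)(F)F` the four-carbon chain runs C8, C3, C6, C4, with a methylene end at C8 and another at C4. The trifluoromethyl group stands on C3, an inner carbon of that chain, right next to the reacting end C8, and C6 carries a hydrogen. In the heterodienophile `C/[N:9]=[CH:1]/C1CC1`, N9 bears a methyl group, while C1 bears a cyclopropyl group and a hydrogen. A double bond joins those two atoms.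

Now match the ends. C4 meets C1, and C8 meets N9, giving two new bonds: C4-C1 forms and C8-N9 forms. C3-C8 drops to a single bond, C4-C6 drops to a single bond, C1-N9 drops to a single bond, and C6-C3 rises to a double bond. The product `C[N:9]1[CH2:8][C:3](C(F)(F)F)=[CH:6][CH2:4][C@@H:1]1C1CC1` has a six-membered ring holding N9, C8, C3, C6, C4 and C1, with the trifluoromethyl group on C3, the cyclopropyl group on C1 and the methyl group on N9.

The step drawn here, read from left to right, is a hetero-Diels-Alder reaction of a diene with a heterodienophile.

The saddle point and the minima on both sides of it were optimised at B3LYP-D3(BJ)/def2-SVP. At the saddle point the reacting atoms form a ring of six atoms, and the shape is endo, with the cyclopropyl group as the reference group. Every other level here is a single point on those same structures.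

That leaves two open questions. How high does this saddle point stand above the separated molecules? And how far does that height differ from one level to another? Unless the sentence names something else, read every energy as electronic energy at B3LYP-D3(BJ)/def2-SVP in the gas phase and every barrier as measured from the separated molecules.

Take the differences in turn, beginning with the two levels that share a basis set of their own. From B3LYP-D3(BJ)/def2-SVP to B3LYP/6-31G(d)//B3LYP-D3(BJ)/def2-SVP the barrier, counted from the separated molecules, rises by 12.3 kcal/mol; both barriers are in electronic energy in the gas phase. On that same basis set the next level is B3LYP-D3(BJ)/6-31G(d), and from B3LYP-D3(BJ)/def2-SVP to B3LYP-D3(BJ)/6-31G(d)//B3LYP-D3(BJ)/def2-SVP the barrier, counted from the separated molecules, rises by 2.1 kcal/mol; both barriers are in electronic energy in the gas phase. The remaining level brings another functional and another basis set. From B3LYP-D3(BJ)/def2-SVP to M06-2X/def2-TZVP//B3LYP-D3(BJ)/def2-SVP the barrier, counted from the separated molecules, rises by 5.6 kcal/mol; both barriers are in electronic energy in the gas phase.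

What are the heights themselves? The geometry's own level is the reference for all three differences, and there the calculation has a barrier that comes to 14.5 kcal/mol above the separated molecules, in electronic energy at B3LYP-D3(BJ)/def2-SVP in the gas phase. In the same order of levels as before, the list opens with a barrier that comes to 26.8 kcal/mol above the separated molecules, in electronic energy at B3LYP/6-31G(d)//B3LYP-D3(BJ)/def2-SVP in the gas phase. Beside it stands a barrier that comes to 16.6 kcal/mol above the separated molecules, in electronic energy at B3LYP-D3(BJ)/6-31G(d)//B3LYP-D3(BJ)/def2-SVP in the gas phase. The list closes with a barrier that comes to 20.1 kcal/mol above the separated molecules, in electronic energy at M06-2X/def2-TZVP//B3LYP-D3(BJ)/def2-SVP in the gas phase.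

Now turn to the far end of the path, the product against the starting molecules. The geometry's own level assigns the step a reaction energy of -35.7 kcal/mol between the separate, relaxed molecules of the two sides, in electronic energy at B3LYP-D3(BJ)/def2-SVP in the gas phase. Again in the same order, the calculation arrives at a reaction energy of -25.1 kcal/mol between the separate, relaxed molecules of the two sides, in electronic energy at B3LYP/6-31G(d)//B3LYP-D3(BJ)/def2-SVP in the gas phase. Next comes a reaction energy of -33.8 kcal/mol between the separate, relaxed molecules of the two sides, in electronic energy at B3LYP-D3(BJ)/6-31G(d)//B3LYP-D3(BJ)/def2-SVP in the gas phase. The remaining level assigns a reaction energy of -34.7 kcal/mol between the separate, relaxed molecules of the two sides, in electronic energy at M06-2X/def2-TZVP//B3LYP-D3(BJ)/def2-SVP in the gas phase.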